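`C=[C:7]1[O:2][C:9](=O)[C@@:4]1(C)c1ccccn1>>C=[C:7]=[C:4](C)c1ccccn1.O=[C:9]=[O:2]`

`C=[C:7]1[O:2][C:9](=O)[C@@:4]1(C)c1ccncc1>>C=[C:7]=[C:4](C)c1ccncc1.O=[C:9]=[O:2]`

Taken from left to right as drawn, each of the two reactions is a loss of carbon dioxide from a 4-alkylidene beta-lactone to an allene.

The single change between the two reactions lies in the point of attachment of the pyridyl group: the 2-pyridyl member has it joined through the ring carbon next to nitrogen, and the 4-pyridyl member through the ring carbon opposite nitrogen. In each reaction the left-hand side is one molecule, built on a four-membered ring that contains one oxygen atom and carries an exocyclic methylene group. The right-hand side is two separate molecules, an allene and carbon dioxide. In the ring of the left-hand side, O2 is bonded to C7 and C9, and C4 is bonded to C7 and C9. Two bonds break in both members: C4-C9 and O2-C7. C4-C7 rises to a double bond, which completes the allene. C9-O2 rises to a double bond, and C9 and O2 belong to the carbon dioxide. The pyridyl group stands directly on C4 on both sides, on an atom whose bonds change. Its nitrogen lies two bonds from C4 in the 2-pyridyl member and four bonds from C4 in the 4-pyridyl member.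

At neither level is a structure relaxed again: reactants and products stand as optimised at B3LYP-D3(BJ)/def2-SVP; gas phase and electronic energy are common to the four reaction energies; lower means further towards the negative; at 1.0 kcal/mol or less apart, two reaction energies are too close to call; one definition serves both members: right-hand side less left-hand side, taken between the separate, relaxed molecules of the two sides.

The 2-pyridyl member's reaction energy at B3LYP-D3(BJ)/def2-SVP amounts to -2.1 kcal/mol, the 4-pyridyl member's to -3.1 kcal/mol; neither is named as the lower, since 1.0 kcal/mol is too close to call.

Taken at ωB97M-V/def2-TZVP, the reaction energy is -0.6 kcal/mol in the 2-pyridyl member's case and -1.8 kcal/mol in the 4-pyridyl member's; the two differ by 1.2 kcal/mol, with the 4-pyridyl member the lower.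

On paper, the 4-pyridyl member's reaction forwards and the 2-pyridyl member's backwards add up to an exchange, whose energy is the 4-pyridyl member's reaction energy less the 2-pyridyl member's.

From B3LYP-D3(BJ)/def2-SVP to ωB97M-V/def2-TZVP, +1.5 kcal/mol is the shift of the 2-pyridyl member's reaction energy and +1.3 kcal/mol that of the 4-pyridyl member's: the difference goes from -1.0 kcal/mol to -1.2 kcal/mol, a change of 0.2 kcal/mol.

In this class, where 48 pairs of 48 reactions are counted, 0.4 kcal/mol is the median size of a difference's change, 0.3 kcal/mol that of a reaction energy's shift; in eight pairs out of ten the change is 1.0 kcal/mol or less; of 25 pairs with a lower member at B3LYP-D3(BJ)/def2-SVP, that member is still the lower at ωB97M-V/def2-TZVP in 21, the other one in none, and the call is too close in 4; this pair is one of the pairs counted for the class.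

Given a further pair from this class, estimate the difference at ωB97M-V/def2-TZVP by the one at B3LYP-D3(BJ)/def2-SVP; eight times out of ten the two lie within 1.0 kcal/mol; the ranking is kept in 21 of 25 ranked pairs; here the difference is no steadier than a single reaction energy, whose median shift is 0.3 kcal/mol against 0.4 kcal/mol; the 1.0 kcal/mol reflects how the differences scatter, not how accurate either level is.

Held against that rule, this pair's difference changes by 0.2 kcal/mol, within the rule's 1.0 kcal/mol; the call is too close at B3LYP-D3(BJ)/def2-SVP; at ωB97M-V/def2-TZVP the lower reaction energy belongs to the 4-pyridyl member.

How often such an estimate holds was counted on some computed cases of the class; for further cases it may hold less often.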